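Notes to self on what gets quoted as the barrier for `[CH2:1]=[CH:2][CH:5]=[CH2:6].O=C/[CH:9]=[CH:4]/C(F)(F)F>>O=C[C@H:9]1[CH2:1][CH:2]=[CH:5][CH2:6][C@@H:4]1C(F)(F)F`. Start from the drawing. The diene `[CH2:1]=[CH:2][CH:5]=[CH2:6]` carries nothing but hydrogen on C1, C2, C5 and C6. In `O=C/[CH:9]=[CH:4]/C(F)(F)F` the aldehyde group sits on C9 and the trifluoromethyl group on C4. C1-C9 forms and C6-C4 forms. C1-C2, C5-C6 and C9-C4 each drop to a single bond, and C2-C5 rises to a double bond. At the transition state the reacting atoms form a ring of six atoms; the path is the exo one with the aldehyde carbonyl group s-cis to the reacting C9-C4 double bond.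

The forecaster reasoned that the aldehyde and the trifluoromethyl group both pull electron density out of the alkene, and that this should make the barrier easier than for a plain alkene. It expected the exo arrangement to cost a little extra. For the reaction energy the forecaster argued that two new sigma bonds should outweigh the pi bonds given up. It thought that the lost conjugation of the aldehyde with the alkene would take something back.

Convention for everything below: the level is ωB97M-V/def2-TZVP//B3LYP-D3(BJ)/def2-SVP in the gas phase and the energies are given in electronic energy, unless something else is named; a barrier is counted from the separated molecules. The saddle point comes with a 14.1 kcal/mol barrier in electronic energy above the separated molecules at ωB97M-V/def2-TZVP//B3LYP-D3(BJ)/def2-SVP in the gas phase. On the climb, the blind forecast of 17.0 kcal/mol for the barrier in electronic energy above the separated molecules at ωB97M-V/def2-TZVP//B3LYP-D3(BJ)/def2-SVP in the gas phase was 2.9 kcal/mol too high. Across to the cyclohexene the calculation has a reaction energy of -49.8 kcal/mol in electronic energy between the separate, relaxed molecules of the two sides at ωB97M-V/def2-TZVP//B3LYP-D3(BJ)/def2-SVP in the gas phase. The blind forecast of -38.0 kcal/mol for the reaction energy in electronic energy between the separate, relaxed molecules of the two sides at ωB97M-V/def2-TZVP//B3LYP-D3(BJ)/def2-SVP in the gas phase was 11.8 kcal/mol too high.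

Now the kind of energy. Zero-point energy is the vibrational energy that a molecule keeps even in its lowest vibrational state. With it included I get a 16.2 kcal/mol barrier in electronic energy with zero-point energy above the separated molecules at ωB97M-V/def2-TZVP//B3LYP-D3(BJ)/def2-SVP in the gas phase. The next kind is a 15.2 kcal/mol barrier in enthalpy above the separated molecules at ωB97M-V/def2-TZVP//B3LYP-D3(BJ)/def2-SVP in the gas phase. Then comes a 29.4 kcal/mol barrier in free energy (harmonic, 1 atm) above the separated molecules at ωB97M-V/def2-TZVP//B3LYP-D3(BJ)/def2-SVP in the gas phase. As a shift, going from electronic energy to free energy (harmonic, 1 atm) at B3LYP-D3(BJ)/def2-SVP in the gas phase raises the barrier, counted from the separated molecules, by 15.3 kcal/mol. Treating the low modes differently yields a 29.7 kcal/mol barrier in free energy (low modes after Grimme, 1 atm) above the separated molecules at ωB97M-V/def2-TZVP//B3LYP-D3(BJ)/def2-SVP in the gas phase. Changing the standard state leaves a 27.5 kcal/mol barrier in free energy (harmonic, 1 M) above the separated molecules at ωB97M-V/def2-TZVP//B3LYP-D3(BJ)/def2-SVP in the gas phase, or a 27.8 kcal/mol barrier in free energy (low modes after Grimme, 1 M) above the separated molecules at ωB97M-V/def2-TZVP//B3LYP-D3(BJ)/def2-SVP in the gas phase.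

Last, the level of theory on the same geometries: keeping the structures of the saddle point and of the minima on both sides as B3LYP-D3(BJ)/def2-SVP gave them, the barrier in electronic energy above the separated molecules in the gas phase is 6.5 kcal/mol at B3LYP-D3(BJ)/def2-SVP, 12.7 kcal/mol at M06-2X/def2-TZVP, 10.4 kcal/mol at ωB97X-D/def2-SVP and 14.1 kcal/mol at ωB97M-V/def2-TZVP. Against the geometry's own level, going from B3LYP-D3(BJ)/def2-SVP to M06-2X/def2-TZVP//B3LYP-D3(BJ)/def2-SVP, in electronic energy in the gas phase, raises the barrier, counted from the separated molecules, by 6.2 kcal/mol. Likewise, going from B3LYP-D3(BJ)/def2-SVP to ωB97X-D/def2-SVP//B3LYP-D3(BJ)/def2-SVP, in electronic energy in the gas phase, raises the barrier, counted from the separated molecules, by 3.9 kcal/mol.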